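I want the bonds that change in `C[C:2](C)=[N:8][CH2:9][C:7](C)(C)[NH2:5]>>C[C:2](C)=[NH+:8][CH2-:9].C[C:7](C)=[NH:5]`. N8-H5 has to form. C7-C9 has to break, and N5-H5 has to break too. C7-N5 rises to a double bond.

Now I take stock of the atoms. H5 starts on N5 and ends on N8. The molecule splits into two fragments. One is `[CH2-:9][NH+:8]=[C:2](C)C`, with a formal positive charge on N8 and a formal negative charge on C9. The other is `C[C:7](C)=[NH:5]`, and C7 keeps its two methyl groups there. At the saddle point five of the named atoms form a ring: H5, N5, C7, C9 and N8. C2-N8 lies outside that ring.

Next I fix the geometry. The saddle point and the minima on both sides were optimised at B3LYP-D3(BJ)/def2-SVP in gas phase. Every other level here is a single point on those structures.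

So I have three questions. How high is the barrier at the level of the geometry? What do B3LYP/def2-SVP and M06-2X/def2-TZVP give on the same structures? What reaction energy goes with each?

I settle my convention now: barriers are counted from the minimum at the reactant end of the path; unless something else is named they are given in electronic energy, in the gas phase, at B3LYP-D3(BJ)/def2-SVP.

I begin with the level that made the structures. The calculation gives a 50.7 kcal/mol barrier in electronic energy above the minimum at the reactant end of the path at B3LYP-D3(BJ)/def2-SVP in the gas phase. Next comes B3LYP/def2-SVP, with the same basis set. This single point comes to a 51.7 kcal/mol barrier in electronic energy above the minimum at the reactant end of the path at B3LYP/def2-SVP//B3LYP-D3(BJ)/def2-SVP in the gas phase. Then I change functional and basis set at once, to M06-2X/def2-TZVP. That single point yields a 58.5 kcal/mol barrier in electronic energy above the minimum at the reactant end of the path at M06-2X/def2-TZVP//B3LYP-D3(BJ)/def2-SVP in the gas phase.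

Now the two ends of the path, in the same order. The structures that made the saddle point carry a 36.4 kcal/mol reaction energy in electronic energy between the minima at the two ends of the path at B3LYP-D3(BJ)/def2-SVP in the gas phase. The next single point brings a 34.8 kcal/mol reaction energy in electronic energy between the minima at the two ends of the path at B3LYP/def2-SVP//B3LYP-D3(BJ)/def2-SVP in the gas phase. The last one brings a 44.2 kcal/mol reaction energy in electronic energy between the minima at the two ends of the path at M06-2X/def2-TZVP//B3LYP-D3(BJ)/def2-SVP in the gas phase.

One shift remains for me to state, the one against the level of the geometry. In electronic energy in the gas phase, the change from B3LYP-D3(BJ)/def2-SVP to M06-2X/def2-TZVP//B3LYP-D3(BJ)/def2-SVP raises the barrier, counted from the minimum at the reactant end of the path, by 7.8 kcal/mol.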